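`COc1cccc([C:8]2=[CH:3][CH2:7][S:6](=O)(=O)[C@@H:4]2C)c1`

A: Start with what sits around the sulfur. S6 carries two oxygens and is bonded to two carbons: C7, a plain methylene, and C4, which bears a methyl group. C4 is joined to C8, and C8 bears the aryl ring with its methoxy group. C8 is double-bonded to C3, and C3 is bonded to C7. The ring counts five atoms.

B: Write the step down for me.

A: The step is `COc1cccc([C:8]2=[CH:3][CH2:7][S:6](=O)(=O)[C@@H:4]2C)c1>>COc1cccc(/[C:8]([CH:3]=[CH2:7])=[CH:4]\C)c1.O=[S:6]=O`. The step drawn here, read from left to right, is a cheletropic loss of sulfur dioxide from a 3-sulfolene to a diene.

B: Which bonds have to change, going from left to right?

A: C7-S6 breaks and C4-S6 breaks, so S6 leaves with its two oxygens. C7-C3 rises to a double bond, C8-C4 rises to a double bond, and C3-C8 drops to a single bond. The aryl ring on C8 then sits on the new diene, and the methyl on C4 sits at one of its termini.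

B: Before any numbers, what would one expect from these structures?

A: The forecaster reasoned that S6 would detach from both carbons through a single concerted transition state. It expected one stage with no intermediate between reactant and products.

B: Would the two bonds to sulfur behave alike in that picture?

A: The forecaster expected C4-S6 to be the weaker bond of the two and to stretch ahead of C7-S6 because of the methyl on C4.

B: And the height of the barrier?

A: The forecaster reasoned that the aryl group on C8 and the methyl on C4 should lower it a little by stabilizing the developing allylic character. It argued that the intrinsic cost of breaking two bonds to sulfur would set the barrier.

B: Its position along the path?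

A: The forecaster judged that the transition state should sit roughly midway because the reaction energy should be only mildly uphill.

B: Then let us walk the path. What do we need first?

A: Two conventions come first. Unless something else is named, an energy here is an electronic energy at B3LYP-D3(BJ)/def2-SVP in the gas phase, and a barrier is counted from the minimum at the reactant end of the path. Likewise, bond orders are Wiberg bond orders in the IAO basis and charges are IAO charges.

B: Look at S6 and the two bonds to it on the climb. Where do they stand?

A: Those two bonds are the thing to watch: 24% into the stretch of the path in which the bonds change, the electronic energy at B3LYP-D3(BJ)/def2-SVP in the gas phase stands at 11.8 kcal/mol above the minimum at the reactant end of the path; C7-S6 is 2.00 Å long (bond order 0.63), C4-S6 is 1.96 Å long (0.64).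

B: How high is the top of the path?

A: The calculation gives a 20.0 kcal/mol barrier in electronic energy above the minimum at the reactant end of the path at B3LYP-D3(BJ)/def2-SVP in the gas phase. Beside it stands a 33.0 kcal/mol barrier in electronic energy above the minimum at the reactant end of the path at ωB97M-V/def2-TZVP//B3LYP-D3(BJ)/def2-SVP in the gas phase. As for the height, the blind forecast of 32.0 kcal/mol for the barrier in electronic energy above the minimum at the reactant end of the path at B3LYP-D3(BJ)/def2-SVP in the gas phase lies 12.0 kcal/mol over the calculated value.

B: Where on the path does that top lie?

A: The transition state comes at 51% of the stretch of the path in which the bonds change. The blind forecast that the transition state would be central holds: judged by how far the bond changes have come, the transition state is central.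

B: And the two carbon-sulfur bonds? One after the other, or as a pair?

A: Each has its own mark on the path. C7-S6 reaches half of its change at 45% of the stretch of the path in which the bonds change, and C4-S6 reaches half of its change at 52% of that stretch. Turning to the sequence: the blind forecast that C4-S6 would change before C7-S6 along the path has the numbers leaning against it: they put C7-S6 ahead, though not by enough on every measure for a firm call.

B: Does anything interrupt the path, an intermediate perhaps?

A: The forecast that the path would run in one stage holds: the path has a single stage.

B: Then one last look at the two bonds. What is left of them toward the close of the stretch?

A: S6 and its two carbons once more: 98% into the stretch of the path in which the bonds change, the electronic energy at B3LYP-D3(BJ)/def2-SVP in the gas phase stands at 8.8 kcal/mol above the minimum at the reactant end of the path; C7-S6 is 2.97 Å long (bond order 0.04), C4-S6 is 2.67 Å long (0.10). The point at 98% of that stretch is not the path's end: its energy stands 6.1 kcal/mol above the minimum at the product end of the path. The calculation finds a 2.7 kcal/mol reaction energy in electronic energy between the minima at the two ends of the path at B3LYP-D3(BJ)/def2-SVP in the gas phase. B3LYP-D3(BJ)/def2-SVP puts this step's reaction energy too low: on the same geometries ωB97M-V/def2-TZVP gives +15.7 kcal/mol.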